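`C[S:4]C.C=CC[CH2:5][F:6]`

Two methyl groups sit on S4, the sulfur of the sulfide. C5 is a methylene carbon: it bears F6 and a further methylene group, and that group leads on to a terminal double bond. Both starting molecules are neutral. The reaction as drawn is `C[S:4]C.C=CC[CH2:5][F:6]>>C=CC[CH2:5][S+:4](C)C.[F-:6]`.

S4-C5 forms and C5-F6 breaks. On the right-hand side S4 carries three carbons and a positive charge, and F6 stands alone as a fluoride anion. The step drawn here, read from left to right, is a bimolecular alkylation of a sulfide by an alkyl halide to a sulfonium salt.

From these structures one would expect sulfur to attack C5 from the side opposite F6. The forecaster reasoned that fluoride would leave poorly, since the carbon-fluorine bond should be strong. It argued that a neutral sulfide would have to create charge in this displacement, and that both costs would push the barrier up. It pictured a backside displacement through one saddle, with no intermediate at a primary carbon. It concluded that both bonds would change together, in one smooth stage. The product ion pair should lie above the complex, and the leaving group should be reluctant, so the transition state would be late, shifted toward the product side.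

Now the path itself. What follows is electronic energy at B3LYP-D3(BJ)/ma-def2-SVP (with p functions on hydrogen) in a conductor-like polarizable continuum model of acetonitrile wherever nothing else is named, with each barrier counted from the complex of the two partners; the geometries were optimised in that medium too. Throughout, by bond order is meant the Wiberg bond order in the IAO basis.

The atoms to watch are S4, C5 and F6. 2% into the stretch of the path in which the bonds change, the electronic energy at B3LYP-D3(BJ)/ma-def2-SVP (with p functions on hydrogen) in a conductor-like polarizable continuum model of acetonitrile stands at 9.8 kcal/mol above the complex of the two partners; S4-C5 is 2.81 Å long (bond order 0.05), C5-F6 is 1.48 Å long (0.78).

Where on this stretch does the transition state lie? The transition state lies at 55% of the stretch of the path in which the bonds change. Look again at C5 and its two neighbours, S4 and F6. 55% into the stretch of the path in which the bonds change, the electronic energy at B3LYP-D3(BJ)/ma-def2-SVP (with p functions on hydrogen) in a conductor-like polarizable continuum model of acetonitrile stands at 28.6 kcal/mol above the complex of the two partners; S4-C5 is 2.37 Å long (bond order 0.48), C5-F6 is 2.02 Å long (0.30).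

At 55% of that stretch the path is not yet at its end: the energy there lies 20.9 kcal/mol above the minimum at the product end of the path. The calculation gives a 7.7 kcal/mol reaction energy in electronic energy between the minima at the two ends of the path at B3LYP-D3(BJ)/ma-def2-SVP (with p functions on hydrogen) in a conductor-like polarizable continuum model of acetonitrile.

How far have S4-C5 and C5-F6 come by the transition state? The blind forecast that the transition state would be late does not hold: the two forming and breaking bonds have made 58% of their change in bond order at the transition state, on average: by that measure (under 40% early, over 60% late) it is central; where it lies on the way, in per cent of the stretch, is another measure.

And do these two bonds change together or one after the other? The blind forecast that the two bonds would change together along the path has the numbers leaning against it: the bond orders at the transition state put the breaking of C5-F6 somewhat ahead of the forming of S4-C5, though the lead is not wide enough on every measure for a firm call.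

Does the path run in one stage or in more? The forecast that the path would run in one stage holds: along the path the bonds change in one stage.

How high is the climb to the saddle point? It comes out as a 35.8 kcal/mol barrier in electronic energy above the complex of the two partners at ωB97M-V/def2-TZVP//B3LYP-D3(BJ)/ma-def2-SVP (with p functions on hydrogen) in a conductor-like polarizable continuum model of acetonitrile. The path's own profile carries a 28.6 kcal/mol barrier in electronic energy above the complex of the two partners at B3LYP-D3(BJ)/ma-def2-SVP (with p functions on hydrogen) in a conductor-like polarizable continuum model of acetonitrile. The blind forecast of 30.0 kcal/mol for the barrier in electronic energy above the complex of the two partners at B3LYP-D3(BJ)/ma-def2-SVP (with p functions on hydrogen) in a conductor-like polarizable continuum model of acetonitrile was 1.4 kcal/mol too high, which counts as a hit.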